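In `[BH3-:8][NH3+:4].c1cc([N:3]=[CH2:1])co1>>[BH2:8][NH2:4].c1cc([NH:3][CH3:1])co1`, the bonds H4-N3 and H8-C1 have to be made, and the bonds H4-N4 and B8-H8 have to be broken. The step drawn here, read from left to right, is a transfer of two hydrogens from an amine borane to an imine. The amine borane `[BH3-:8][NH3+:4]` is drawn with a formal negative charge on boron B8 and a formal positive charge on nitrogen N4. B8 carries three hydrogens, H8 among them, and N4 carries three hydrogens, H4 among them. The imine `[CH2:1]=[N:3]c1ccoc1` has a methylene end at C1, double-bonded to N3, and N3 stands on a beta carbon of a furan ring. On the product side, the aminoborane `[BH2:8][NH2:4]` has B8 and N4 without formal charges, each with two hydrogens. The former H4 stands on N3 and the former H8 on C1 in the secondary amine `[CH3:1][NH:3]c1ccoc1`, where C1 is a methyl carbon and N3 carries one hydrogen. C1-N3 is drawn single there, and double in the imine. A single level serves throughout, B3LYP-D3(BJ)/def2-SVP in the gas phase, for geometries and harmonic frequencies too; a reaction energy here is the product side's energy less the reactant side's, taken between the separate, relaxed molecules of the two sides; in this class two molecules become two others; free energies are for ideal gases at 298.15 K, each species at 1 atm. The correction of this step is +1.4 kcal/mol: its reaction energy is -34.0 kcal/mol in electronic energy and -32.6 kcal/mol in free energy. This correction is made of +1.5 kcal/mol in zero-point energy and thermal enthalpy and -0.1 kcal/mol in the entropy term. Over 2,071 computed steps of every class in which two molecules become two others (up to 23 non-hydrogen atoms), the median correction is +1.9 kcal/mol, four in five from +0.1 kcal/mol to +3.7 kcal/mol; without a class to go by, the estimate is the electronic reaction energy plus 1.9 kcal/mol, give or take 1.8 kcal/mol. A step run backwards has the opposite correction, though, so that estimate holds only for steps like those counted. Set apart as this class, 127 counted steps show a median correction of +1.8 kcal/mol, with +1.1 kcal/mol to +2.8 kcal/mol for four in five; the step told here stands inside that range. Knowing the class sharpens the estimate: add 1.8 kcal/mol to the electronic reaction energy of a further step to reach the one in free energy, margin 1.0 kcal/mol, as far as that range reaches from the median; the margins told here describe the correction's spread, not the reaction energy's accuracy. On this step the coarser rule gives -32.1 kcal/mol against -32.6 kcal/mol computed: 0.5 kcal/mol apart, inside the coarser rule's margin of 1.8 kcal/mol. The class's rule, worked likewise: -34.0 kcal/mol plus 1.8 kcal/mol gives -32.2 kcal/mol, 0.4 kcal/mol from the computed -32.6 kcal/mol, inside the class's margin of 1.0 kcal/mol; of the two the class's rule lands nearer.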